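`C[C:7](=O)[C@H:1](C)/[CH:6]=[CH:9]\N`

Two carbon-carbon bonds carry this rearrangement: C1-C7 breaks and C7-C9 forms. In the reactant `C[C:7](=O)[C@H:1](C)/[CH:6]=[CH:9]\N` the acetyl carbon C7 is attached to C1, a stereocentre that also bears a methyl group and a hydrogen. C1 is joined to C6, and C6 is joined by a double bond to C9, the carbon that carries the amino group. In the product `C[C:7](=O)[C@@H:9](N)/[CH:6]=[CH:1]\C` the acetyl group stands on C9, which is now the stereocentre bearing the amino group. As drawn, C1-C6 rises to a double bond and C6-C9 drops to a single bond, so the acetyl group has moved from one end of the three-carbon unit C1, C6, C9 to the other end while the double bond has shifted across it. The whole reaction is `C[C:7](=O)[C@H:1](C)/[CH:6]=[CH:9]\N>>C[C:7](=O)[C@@H:9](N)/[CH:6]=[CH:1]\C`. The reacting atoms C7, C1, C6 and C9 form a ring of four atoms at the transition state.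

The drawn structures leave several things open. Where do the atoms stand, and what is the energy, near the two ends of the stretch in which the bonds change? Where on that stretch does the transition state lie? How high is the barrier? Do the two carbon-carbon bonds at C7 change as a pair or one after the other?

Two conventions are needed to follow the path. For the energies, unless something else is named, an energy here is an electronic energy at B3LYP-D3(BJ)/def2-SVP in the gas phase, and a barrier is counted from the minimum at the reactant end of the path. For the bonds, the bond orders are of Wiberg's kind, in the IAO basis.

The walk starts at the reactant end, and the thing to look at there is the position of C7 between its old partner C1 and its new partner C9. In the calculation, at 1% of the stretch of the path in which the bonds change the electronic energy at B3LYP-D3(BJ)/def2-SVP in the gas phase is 22.4 kcal/mol above the minimum at the reactant end of the path, with C7-C9 at 2.56 Å (bond order 0.06), C1-C7 at 1.60 Å (0.90).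

The next thing to look for is the top of the profile. On its location, the transition state comes at 50% of the stretch of the path in which the bonds change. The climb to it comes out as a 63.4 kcal/mol barrier in electronic energy above the minimum at the reactant end of the path at B3LYP-D3(BJ)/def2-SVP in the gas phase. A single-point energy on the same geometries gives a 68.3 kcal/mol barrier in electronic energy above the minimum at the reactant end of the path at ωB97M-V/def2-TZVP//B3LYP-D3(BJ)/def2-SVP in the gas phase.

Beyond the top, attention turns to the product end, where the same two distances from C7 are to be read again. The computed path shows that at 97% of the stretch of the path in which the bonds change the electronic energy at B3LYP-D3(BJ)/def2-SVP in the gas phase is 27.2 kcal/mol above the minimum at the reactant end of the path, with C7-C9 at 1.62 Å (bond order 0.86), C1-C7 at 2.67 Å (0.06).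

What remains is the question of sequence for the two bonds at C7. As for that sequence, along the path C1-C7 changes before C7-C9.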